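Let us start with what we can read off the board. The reactant is `C=C(Cl)/C=C\C=C/C`, and the labelled drawing `Cl[C:3](=[CH2:11])/[CH:1]=[CH:2]\[CH:6]=[CH:9]/[CH3:10]` gives us names for the atoms. At one end of the chain sits a methyl group, C10 on C9, and H10 is the hydrogen we follow. At the other end, C1 carries a carbon bearing chlorine, C3, and C3 carries the methylene end, C11. H10 has two carbons to go to, C1 and C11.

Take C1 as the destination. The one-five path is written `C=C(Cl)/[CH:1]=[CH:2]\[CH:6]=[CH:9]/[CH3:10]>>C=C(Cl)[CH2:1]/[CH:2]=[CH:6]\[CH:9]=[CH2:10]`. The H10-C1 bond forms and the H10-C10 bond breaks. C10-C9 and C6-C2 each rise to a double bond, while C9-C6 and C2-C1 each drop to a single bond. In the product, `[CH2:10]=[CH:9]/[CH:6]=[CH:2]\[CH2:1]C(=C)Cl`, C1 is a methylene carbon that stands between a diene and the chlorinated alkene.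

Now take C11 as the destination. The one-seven path is written `Cl[C:3](=[CH2:11])/[CH:1]=[CH:2]\[CH:6]=[CH:9]/[CH3:10]>>Cl/[C:3]([CH3:11])=[CH:1]/[CH:2]=[CH:6]\[CH:9]=[CH2:10]`. Here the H10-C11 bond forms, and the H10-C10 bond breaks once again. C10-C9, C6-C2 and C1-C3 each rise to a double bond, while C9-C6, C2-C1 and C3-C11 each drop to a single bond. In the product, `[CH2:10]=[CH:9]/[CH:6]=[CH:2]\[CH:1]=[C:3](/[CH3:11])Cl`, C11 is a methyl group on C3, and the three double bonds stand in one conjugated row.

From the structures alone, what would one say? The forecaster reasoned that the one-five shift would have only a pentadienyl unit to assist the hydrogen. It expected that this shift would have to bend a planar diene into a ring. It also expected that the shift would split the conjugated triene into a diene and a detached alkene. The forecaster reasoned that the heptatrienyl array should stabilise the migrating hydrogen much better. It expected that the conjugated triene kept in the one-seven product would pull the barrier down further. The forecaster expected that the one-seven path would have the lower barrier. It also guessed at the size of the gap.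

Now we need energies, and with them a convention. What follows is electronic energy at ωB97M-V/def2-TZVP on geometries from B3LYP-D3(BJ)/def2-SVP in the gas phase wherever nothing else is named, with each barrier counted from the reactant at its lowest located minimum. The blind forecast that the one-seven hydrogen shift to EZ-alkenes path would have the lower barrier holds: the barrier in electronic energy above the reactant at its lowest located minimum at ωB97M-V/def2-TZVP//B3LYP-D3(BJ)/def2-SVP in the gas phase on the one-five hydrogen shift to Z-alkene path, 37.9 kcal/mol, is higher than that on the one-seven hydrogen shift to EZ-alkenes path, 24.2 kcal/mol. As for the size of the gap, the blind forecast of 8.0 kcal/mol for the gap by which the one-seven hydrogen shift to EZ-alkenes path would lie below the other, both barriers taken in electronic energy above the reactant at its lowest located minimum at ωB97M-V/def2-TZVP//B3LYP-D3(BJ)/def2-SVP in the gas phase, came out 5.7 kcal/mol too small.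

Let us write that gap on the board in full. In the calculation, the barrier in electronic energy above the reactant at its lowest located minimum at ωB97M-V/def2-TZVP//B3LYP-D3(BJ)/def2-SVP in the gas phase of the one-seven hydrogen shift to EZ-alkenes path lies 13.7 kcal/mol below that of the one-five hydrogen shift to Z-alkene path. The one-seven hydrogen shift to EZ-alkenes path is favoured over the one-five hydrogen shift to Z-alkene path, of the paths computed.

Next we look at the two transition states themselves, and for those we fix one more convention: the bond orders are of Wiberg's kind, in the IAO basis and the charges are IAO charges, at B3LYP-D3(BJ)/def2-SVP. The transition state is central in both paths. We can then ask how the hydrogen stands between its two carbons on each path. At the transition state of the one-five hydrogen shift to Z-alkene path, H10-C10 and H10-C1 are about equally far along. At the transition state of the one-seven hydrogen shift to EZ-alkenes path, H10-C10 and H10-C11 are about equally far along. Now we set the two saddle points side by side. The two paths are about the same in the mean share of their change in bond order that the two forming and breaking bonds have made, the charge on H10, the charge on C10 and the synchronicity, all at the transition state.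

We turn from the saddle points to the two products on the board. The reaction energy in electronic energy between the separate, relaxed molecules of the two sides at ωB97M-V/def2-TZVP//B3LYP-D3(BJ)/def2-SVP in the gas phase on the one-seven hydrogen shift to EZ-alkenes path, -5.1 kcal/mol, is lower than that on the one-five hydrogen shift to Z-alkene path, 0.2 kcal/mol.

One more pair of barriers belongs beside the ones we already have. The barrier in electronic energy above the reactant at its lowest located minimum at B3LYP-D3(BJ)/def2-SVP in the gas phase on the one-five hydrogen shift to Z-alkene path, 37.5 kcal/mol, is higher than that on the one-seven hydrogen shift to EZ-alkenes path, 19.3 kcal/mol.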